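Look at what is on the board: `COc1cccc([C:2]#[N+:5][O-:7])c1.C[C:1]#[C:4]Br>>COc1cccc(-[c:2]2[n:5][o:7][c:4](Br)[c:1]2C)c1`. What sits on the reacting atoms? On the left, C2 is triple-bonded to N5, and N5 carries O7, with a formal plus charge on N5 and a formal minus charge on O7. C2 also bears an aryl ring, and that ring holds a methoxy group meta to the carbon attached to C2. On the right you have a short alkyne: C1 carries a methyl group, C4 carries a bromine atom, and a triple bond joins the two. Now read the product. C2 is bonded to C1, O7 is bonded to C4, the methyl group and the bromine atom are still in their places, and a ring closes through N5. So two bonds form: C2-C1 and O7-C4.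

The step drawn here, read from left to right, is a 1,3-dipolar cycloaddition of a nitrile oxide to an alkyne.

At the saddle point the reacting atoms form a ring of five atoms. That saddle point and the minima on both sides were optimised at B3LYP-D3(BJ)/def2-SVP, and every other level you meet today is a single point on those geometries. So two questions are open. How high is the barrier? And how far does the number differ from level to level?

Energies are given in electronic energy at B3LYP-D3(BJ)/def2-SVP in the gas phase and a barrier is counted from the separated molecules, unless something else is named. The climb to the saddle point comes out as a barrier of 14.2 kcal/mol in electronic energy above the separated molecules at B3LYP-D3(BJ)/def2-SVP in the gas phase. For the whole step, read from left to right, you have a -80.4 kcal/mol reaction energy in electronic energy between the separate, relaxed molecules of the two sides at B3LYP-D3(BJ)/def2-SVP in the gas phase.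

Now the other levels, and the basis set comes first. What does B3LYP-D3(BJ)/def2-TZVP give? Here you find a barrier of 16.3 kcal/mol in electronic energy above the separated molecules at B3LYP-D3(BJ)/def2-TZVP//B3LYP-D3(BJ)/def2-SVP in the gas phase. With B3LYP-D3(BJ)/def2-SVP as the reference, B3LYP-D3(BJ)/def2-TZVP//B3LYP-D3(BJ)/def2-SVP gives a barrier, counted from the separated molecules, that is 2.1 kcal/mol higher, in electronic energy in the gas phase. For the two sides of the step, you get a -75.2 kcal/mol reaction energy in electronic energy between the separate, relaxed molecules of the two sides at B3LYP-D3(BJ)/def2-TZVP//B3LYP-D3(BJ)/def2-SVP in the gas phase.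

Next, change the functional and go back to the basis set of the geometry. What does ωB97X-D/def2-SVP give? The calculation has a barrier of 18.1 kcal/mol in electronic energy above the separated molecules at ωB97X-D/def2-SVP//B3LYP-D3(BJ)/def2-SVP in the gas phase. With B3LYP-D3(BJ)/def2-SVP as the reference, ωB97X-D/def2-SVP//B3LYP-D3(BJ)/def2-SVP gives a barrier, counted from the separated molecules, that is 3.9 kcal/mol higher, in electronic energy in the gas phase. The two sides of the step stand at a -85.9 kcal/mol reaction energy in electronic energy between the separate, relaxed molecules of the two sides at ωB97X-D/def2-SVP//B3LYP-D3(BJ)/def2-SVP in the gas phase.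

Finally, make both changes at once. What does ωB97X-D/def2-TZVP give? You read a barrier of 20.5 kcal/mol in electronic energy above the separated molecules at ωB97X-D/def2-TZVP//B3LYP-D3(BJ)/def2-SVP in the gas phase. For the two sides of the step, there is a -81.0 kcal/mol reaction energy in electronic energy between the separate, relaxed molecules of the two sides at ωB97X-D/def2-TZVP//B3LYP-D3(BJ)/def2-SVP in the gas phase. With B3LYP-D3(BJ)/def2-SVP as the reference, ωB97X-D/def2-TZVP//B3LYP-D3(BJ)/def2-SVP gives a barrier, counted from the separated molecules, that is 6.3 kcal/mol higher, in electronic energy in the gas phase.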